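What barrier do two kinds of calculation give for `CC(=O)[N-:7][N+:5](C)=[CH2:4].C[C:9]#[C:8]c1ccco1>>CC(=O)[N:7]1[N:5](C)[CH2:4][C:9](C)=[C:8]1c1ccco1`, and what do I allow for on a next step of this kind?

Start with the bonds: C4-C9 and N7-C8 have to be made, and no bond has to be broken outright. The step drawn here, read from left to right, is a 1,3-dipolar cycloaddition of an azomethine imine to an alkyne.

The azomethine imine is `CC(=O)[N-:7][N+:5](C)=[CH2:4]`. Its three-atom chain runs C4, N5, N7. C4 is a methylene end, bearing two hydrogens and joined to N5 by a double bond. N5 carries a methyl group and the positive formal charge. N7, bonded to N5, carries the negative formal charge and an acetyl group, attached through the carbonyl carbon.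

The alkyne is `C[C:9]#[C:8]c1ccco1`, with its triple bond between C8 and C9. C9 bears a methyl group. C8 bears a furan ring, attached at the ring carbon next to the ring oxygen.

As drawn, the methylene end C4 meets the methyl-bearing alkyne carbon C9, and the charged nitrogen N7 meets the furan-bearing alkyne carbon C8. C4-N5 drops to a single bond, and C9-C8 drops to a double bond. The product, `CC(=O)[N:7]1[N:5](C)[CH2:4][C:9](C)=[C:8]1c1ccco1`, holds a new five-membered ring through N7, N5, C4, C9 and C8, and both nitrogens are drawn in it with zero formal charge.

On geometries from B3LYP-D3(BJ)/def2-SVP throughout: electronic energies in the gas phase, with barriers from the separated molecules. This step's barrier is 18.0 kcal/mol at B3LYP/def2-SVP and 7.8 kcal/mol at B3LYP-D3(BJ)/def2-SVP: it moves by -10.2 kcal/mol. In its class 392 steps are computed alike, median move -8.6 kcal/mol; the middle eight tenths reach from -10.1 kcal/mol to -7.3 kcal/mol: this step lies under the lower end of that span. The barrier at B3LYP-D3(BJ)/def2-SVP of a next step computed alike is estimated by its barrier at B3LYP/def2-SVP with the class's median added, give or take 1.5 kcal/mol: of the steps counted, eight of ten or more bear that out. Left as it stands, this step's 18.0 kcal/mol at B3LYP/def2-SVP lies 10.2 kcal/mol from its barrier at B3LYP-D3(BJ)/def2-SVP; counting the median in, the sum is 9.4 kcal/mol, the distance 1.6 kcal/mol: outside the allowance. This step is itself among the 392 steps counted.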